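Two bonds have to be made in `C[Si](C)(C)C[N:7]=[N+:3]=[N-:9].FC(F)(F)[C:4]#[N:2]>>C[Si](C)(C)C[n:7]1[n:3][n:9][n:2][c:4]1C(F)(F)F`: N7-C4, from the substituted end of the azide chain to the cyano carbon, and N9-N2, from the free end of that chain to the cyano nitrogen. As drawn, from left to right, this step is a 1,3-dipolar cycloaddition of an organic azide to a cyano group. None has to be broken outright. C4-N2, a triple bond on the left, and N7-N3 and N3-N9, double bonds on the left, each give up bond order and stay as ring bonds. The azide `C[Si](C)(C)C[N:7]=[N+:3]=[N-:9]` is a chain of three nitrogens, with a positive formal charge on N3 and a negative one on N9. N7 carries a methylene group, and that methylene carries a silicon atom with three methyl groups. In the partner `[N:2]#[C:4]C(F)(F)F`, C4 carries a trifluoromethyl group and N2 is a bare end. What is new in the product `C[Si](C)(C)C[n:7]1[n:3][n:9][n:2][c:4]1C(F)(F)F` is a five-membered ring of four nitrogens and one carbon, with no formal charges left. In that ring N7 bears the methylene group and C4 the trifluoromethyl group, while N3, N9 and N2 bear no substituent. Gas phase, electronic energies, barriers from the separated molecules; the geometries come from B3LYP-D3(BJ)/def2-SVP. From B3LYP-D3(BJ)/def2-SVP to B3LYP-D3(BJ)/def2-TZVP this step's barrier goes from 10.8 kcal/mol to 15.7 kcal/mol: by +4.9 kcal/mol. In its class the 31 steps computed alike have a median move of +5.4 kcal/mol; eight of ten of those steps lie between +4.5 kcal/mol and +7.5 kcal/mol: this step lies inside that span. The rule to carry over to a next step of this class computed alike: barrier at B3LYP-D3(BJ)/def2-SVP plus the class's median gives the barrier at B3LYP-D3(BJ)/def2-TZVP, within 2.1 kcal/mol for eight of ten or more of the steps counted. The bare distance between this step's two barriers is 4.9 kcal/mol; the sum with the median is 16.2 kcal/mol, 0.5 kcal/mol the distance left: within the allowance. This step belongs to the 31 steps counted.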